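`CC(=O)O/[CH:2]=[CH:4]/[C:5](C)=[CH2:7].N#C[C:6]#[CH:8]`

The ring of atoms in which the bonds change at the saddle point has six members, C2, C4, C5, C7, C6 and C8, and the labelled reaction `CC(=O)O/[CH:2]=[CH:4]/[C:5](C)=[CH2:7].N#C[C:6]#[CH:8]>>CC(=O)O[C@H:2]1[CH:4]=[C:5](C)[CH2:7][C:6](C#N)=[CH:8]1` places each of them. The step drawn here, read from left to right, is a Diels-Alder reaction with an alkyne as the dienophile. The diene is a substituted butadiene, a chain of four carbons running C2, C4, C5, C7, with double bonds at C4-C2 and C7-C5 and a single bond at C5-C4. C2 stands at one end of the chain and bears one hydrogen and the oxygen of an acetate group; its double bond is drawn trans. C4 bears one hydrogen. C5 bears a methyl group. C7 is the methylene end, with two hydrogens. The dienophile is cyanoacetylene, whose triple bond is C6-C8: C6 bears the cyano group and C8 bears one hydrogen. Two bonds form between the molecules. C7-C6 joins the methylene end of the diene to the alkyne carbon with the cyano group, and C2-C8 joins the acetate-bearing end to the alkyne carbon with the hydrogen. Within the diene, C4-C2 drops to a single bond, C7-C5 drops to a single bond, and C5-C4 rises to a double bond. In the alkyne part, C6-C8 drops from a triple to a double bond. The product is a six-membered carbon ring with two double bonds, C5-C4 and C6-C8, which the methylene carbon C7 links on one side and C2 on the other. C2 is now a stereocentre, drawn in one configuration, with its acetate group and one hydrogen, and C8 stands between C2 and the cyano-bearing C6. B3LYP-D3(BJ)/def2-SVP, gas phase, for energies, geometries and harmonic frequencies alike; in this class two molecules meet at the saddle point, and both barriers count from the separated molecules. Vibrations keep half a quantum each even at absolute zero: the zero-point energy; its change on the way to the saddle point goes into the barrier. A correction of +0.5 kcal/mol leads from 13.7 kcal/mol in electronic energy to 14.2 kcal/mol with zero-point energy. Over 78 counted reactions of the class: a median of +1.0 kcal/mol, +0.6 kcal/mol to +1.2 kcal/mol for four in five. A margin of 0.4 kcal/mol around the electronic barrier plus 1.0 kcal/mol took in at least four in five of these reactions: keep it for a further reaction. Here: 13.7 kcal/mol plus 1.0 kcal/mol makes 14.7 kcal/mol, against 14.2 kcal/mol computed: 0.5 kcal/mol apart, outside the margin.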